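`c1ccc([C:3]2(c3ccccc3)[N:2]=[N:9][CH2:7][S:1]2)cc1`

Two phenyl groups sit on C3 of `c1ccc([C:3]2(c3ccccc3)[N:2]=[N:9][CH2:7][S:1]2)cc1`, and the same carbon has N2 and S1 as its other two neighbours, so it bears no hydrogen. The other ring carbon, C7, is a methylene carbon with two hydrogens, bonded to S1 and N9. Sulfur stands between the two carbons with two single bonds. The two nitrogens are joined to each other by a double bond, and neither bears a hydrogen. C3, N2, N9, C7 and S1 make up a five-membered ring.

What does the step make of this molecule? One reactant gives two products: `c1ccc([C:3]2(c3ccccc3)[N:2]=[N:9][CH2:7][S:1]2)cc1>>c1ccc([C-:3](c2ccccc2)[S+:1]=[CH2:7])cc1.[N:2]#[N:9]`. The step drawn here, read from left to right, is a loss of dinitrogen from a 2,5-dihydro-1,3,4-thiadiazole to a reactive thiocarbonyl ylide, which goes on to a thiirane in the Barton-Kellogg olefination.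

Which bonds break? Two of them, C7-N9 and N2-C3. Each is a ring bond from a carbon to a nitrogen, and they lie on the two sides of the nitrogen pair, so the ring opens at two places and N2 and N9 leave as one molecule with no bond to carbon.

What is new in the products? In `[N:2]#[N:9]`, N9-N2 rises to a triple bond. In `[CH2:7]=[S+:1][C-:3](c1ccccc1)c1ccccc1`, C7-S1 rises to a double bond, which gives a methylene end on a sulfur with a formal positive charge. C3, with its two phenyl groups and S1 as its three neighbours, bears a formal negative charge.

The two barriers are taken from the reactant at its lowest located minimum; one level serves throughout, B3LYP-D3(BJ)/def2-SVP, for geometries and harmonic frequencies too; free energies are for an ideal gas at 1 atm, 298.15 K; in this class one molecule passes through the saddle point. Three terms lead from the electronic barrier to the free energy of activation: zero-point energy, thermal enthalpy, and minus the temperature times the entropy, each as a change. For this step the calculation gives 19.6 kcal/mol in electronic energy and 17.6 kcal/mol in free energy: its correction is -2.0 kcal/mol. The median of the corrections over 36 counted steps of this class is -2.4 kcal/mol; between -3.5 kcal/mol and -1.8 kcal/mol lie four of five; the step told here lies inside that range. The class's lesson for a further step: electronic barrier less 2.4 kcal/mol for the barrier in free energy; a margin of 1.1 kcal/mol covered at least four in five counted steps. Here: 19.6 kcal/mol less 2.4 kcal/mol leaves 17.2 kcal/mol, against 17.6 kcal/mol computed: 0.4 kcal/mol apart, inside the margin.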